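Trust only the drawing for now: `C[C:9]1=[C:2](F)[CH2:5][CH:4]=[CH:10][CH2:1]1>>C[c:9]1[c:2](F)[cH:5][cH:4][cH:10][cH:1]1.[H][H]`. Fluorine sits on C2 and a methyl group on C9, and a double bond joins those two ring carbons. C5 is the ring neighbour of C2 and carries H5. C1 is the ring neighbour of C9 and carries H1. So each reacting carbon has one substituted neighbour. The other neighbours, C4 and C10, are joined by the second double bond and carry no group but hydrogen. The drawing demands this much: H5-C5 breaks, C1-H1 breaks, and H5-H1 forms. The step drawn here, read from left to right, is a loss of dihydrogen from a cyclohexa-1,4-diene to an arene.

What should happen on the way? From these structures one would expect a single pericyclic extrusion, with one saddle and no intermediate. The forecaster judged the substitution pattern nearly symmetric with respect to the two breaking bonds, and it expected H5-C5 and C1-H1 to break together. It expected H5-H1 to form as those two bonds broke. The forecaster reasoned that the drive toward the arene would place the transition state in the centre of the path. It expected a barrier in the range of allowed pericyclic steps with two bonds cleaved at once, and it thought the same drive would lower that value slightly.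

Those are claims, and claims need testing. Unless something else is named, an energy here is an electronic energy at B3LYP-D3(BJ)/def2-SVP in the gas phase, and a barrier is counted from the minimum at the reactant end of the path. By bond order is meant the Wiberg bond order in the IAO basis, by charge the IAO charge.

How far apart do H5 and H1 stand at the outset? At 2% of the stretch of the path in which the bonds change the electronic energy at B3LYP-D3(BJ)/def2-SVP in the gas phase is 25.8 kcal/mol above the minimum at the reactant end of the path, with H5-H1 at 1.60 Å (bond order 0.04), H5-C5 at 1.16 Å (0.86), C1-H1 at 1.16 Å (0.86).

In how many stages do the bonds change? The blind forecast that the path would run in one stage holds: along the path the bonds change in one stage.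

Do H5-C5 and C1-H1 keep pace? Along the path H5-C5 and C1-H1 change together.

What of the sequence among the changing bonds? The blind forecast that the two bonds would change together along the path is left without a verdict here.

Where does the transition state lie? The transition state comes at 35% of the stretch of the path in which the bonds change.

Which of H5-C5 and C1-H1 is further along there? H5-C5 and C1-H1 are about equally far along at the transition state.

How far have all the forming and breaking bonds moved by then? The blind forecast that the transition state would be central holds: the three forming and breaking bonds have made 47% of their change in bond order at the transition state, on average: by that measure (under 40% early, over 60% late) it is central; where it lies on the way, in per cent of the stretch, is another measure.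

How high is that saddle? The figure to weigh at the outset is a barrier in electronic energy above the minimum at the reactant end of the path at ωB97M-V/def2-TZVP//B3LYP-D3(BJ)/def2-SVP in the gas phase that comes to 54.0 kcal/mol. Next to it stands a barrier in electronic energy above the minimum at the reactant end of the path at B3LYP-D3(BJ)/def2-SVP in the gas phase that comes to 50.2 kcal/mol. The blind forecast of 43.0 kcal/mol for the barrier in electronic energy above the minimum at the reactant end of the path at B3LYP-D3(BJ)/def2-SVP in the gas phase lies 7.2 kcal/mol under the calculated value.

Past the saddle, what has become of H5-H1? At 49% of the stretch of the path in which the bonds change the electronic energy at B3LYP-D3(BJ)/def2-SVP in the gas phase is 46.5 kcal/mol above the minimum at the reactant end of the path, with H5-H1 at 0.89 Å (bond order 0.66), H5-C5 at 1.66 Å (0.25), C1-H1 at 1.66 Å (0.26). The point at 49% of that stretch is not the path's end: its energy stands 47.5 kcal/mol above the minimum at the product end of the path. The calculation closes with a reaction energy in electronic energy between the minima at the two ends of the path at B3LYP-D3(BJ)/def2-SVP in the gas phase that comes to -1.0 kcal/mol.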